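The bonds that change can be read off the labelled reaction `C=[C:1](O)[CH:8](O)[C:7](N)=[O:9]>>C=[C:1](O)[O:9]/[C:7](N)=[CH:8]/O`. The reactant as drawn is a primary amide whose carbonyl carbon carries a hydroxyl-bearing carbon, and that carbon is joined to an enol unit with a terminal methylene group. In the product the enol carbon is bound to the former carbonyl oxygen. C1-O9 forms and C8-C1 breaks, while C8-C7 rises to a double bond and C7-O9 drops to a single bond.

The Wiberg bond orders (IAO basis, at B3LYP-D3(BJ)/def2-SVP) of the bonds that change, each at the reactant end of the path, at the transition state and at the product end: C1-O9 0.00, 0.63, 1.04; C8-C1 0.98, 0.47, 0.01; C8-C7 0.89, 1.13, 1.71; C7-O9 1.71, 1.28, 0.95. The reacting atoms close a ring of four atoms at the transition state. The transition state has a single imaginary frequency of 592i cm-1; of the stretching of the two forming and breaking bonds in that mode C1-O9 makes up the largest share, 58%.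

Again reactant end, transition state, product end of the path: the labelled atoms' IAO charges, at B3LYP-D3(BJ)/def2-SVP, in e: C1 0.21, 0.36, 0.40; C8 0.04, -0.10, -0.07; C7 0.41, 0.40, 0.25; O9 -0.49, -0.36, -0.31. C8 is the carbon that bears a hydroxyl group and a hydrogen and stands between the amide carbon and the enol carbon in the reactant; in the calculation, among the labelled atoms C8 has become more negative by 0.14 e on the way to the transition state, more than any other. C1 is the enol carbon, attached to the terminal methylene group and to its own hydroxyl group, the atom that exchanges a carbon neighbour for an oxygen neighbour; here among the labelled atoms C1 has become more positive by 0.15 e on the way to the transition state, more than any other. Of the whole shift in charge on the labelled atoms the larger part lies before the transition state. Reactant end of the path, transition state, product end: in that order, the sum of the Wiberg orders of the changing bonds that end at one atom: C8 (C8-C1 and C8-C7): 1.87, 1.60, 1.72, the transition state's the lowest of the three; C1 (C1-O9 and C8-C1): 0.98, 1.10, 1.05, the transition state's neither the lowest nor the highest of the three by as much as 0.10.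

For the migration of the enol carbon from carbon to the amide oxygen the computed path shows an 82.8 kcal/mol barrier in electronic energy above the minimum at the reactant end of the path at ωB97M-V/def2-TZVP//B3LYP-D3(BJ)/def2-SVP in the gas phase.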